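`C=C(Cc1ccccc1)/[CH:8]=[CH:7]\[CH:6]=[CH:4]/[CH3:3]>>C=C(Cc1ccccc1)[CH2:8]/[CH:7]=[CH:6]\[CH:4]=[CH2:3]`

`C=C(c1ccc(C(F)(F)F)cc1)/[CH:8]=[CH:7]\[CH:6]=[CH:4]/[CH3:3]>>C=C(c1ccc(C(F)(F)F)cc1)[CH2:8]/[CH:7]=[CH:6]\[CH:4]=[CH2:3]`

The pair shown is made of two reactions of a single class: from left to right as drawn, a [1,5]-sigmatropic hydrogen shift each time.

The single change between the two structures is one group, the substituent on the unlabelled alkene carbon that also bears a terminal methylene: a benzyl group in the benzyl member, a 4-(trifluoromethyl)phenyl group in the 4-(trifluoromethyl)phenyl member. The benzyl group is joined to that carbon through its own methylene carbon, the other group through a ring carbon, with the trifluoromethyl group on the ring carbon opposite. On the left-hand side of each reaction stands an open-chain triene that ends in the methyl carbon C3, which carries H3. On the right-hand side stands an isomeric triene that ends in a methylene at C3, and C8 is now a methylene carrying the former H3. The right-hand side has the H3-C8 bond, absent on the left, and the H3-C3 bond is gone. C3-C4 and C6-C7 rise to double bonds, and C4-C6 and C7-C8 drop to single bonds. On both sides the changed group stands on the unlabelled carbon bonded to C8, so it sits next to an atom whose bonds change and on none of the named atoms.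

Two reaction energies within 1.0 kcal/mol of each other are too close to call; otherwise the more negative one is named as the lower; neither the kind of energy nor the medium changes: each number is an electronic reaction energy in the gas phase; right-hand side less left-hand side, taken between the reactant and the product, each at its lowest located minimum: that is either member's reaction energy; the same structures, those optimised at B3LYP-D3(BJ)/def2-SVP, are used at both levels.

At B3LYP/def2-SVP the benzyl member shows a reaction energy of 5.8 kcal/mol, the 4-(trifluoromethyl)phenyl member one of 4.4 kcal/mol; the two differ by 1.4 kcal/mol, with the 4-(trifluoromethyl)phenyl member the lower.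

The benzyl member has a reaction energy of 3.6 kcal/mol at B3LYP-D3(BJ)/def2-SVP, the 4-(trifluoromethyl)phenyl member one of 4.6 kcal/mol; neither is named as the lower, since 1.0 kcal/mol is too close to call.

The difference, the 4-(trifluoromethyl)phenyl member's reaction energy less the benzyl member's, is what a formal exchange would cost or give: the 4-(trifluoromethyl)phenyl member's reaction forwards together with the benzyl member's backwards.

Putting B3LYP-D3(BJ)/def2-SVP in place of B3LYP/def2-SVP shifts the benzyl member's reaction energy by -2.2 kcal/mol and the 4-(trifluoromethyl)phenyl member's by +0.2 kcal/mol; that takes the difference from -1.4 kcal/mol to +1.0 kcal/mol: a change of 2.4 kcal/mol.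

For this class the count runs over 146 pairs, which draw on 105 reactions: the median shift of a reaction energy is 0.6 kcal/mol in size, the median change of a difference 0.4 kcal/mol; eight in ten differences change by 0.8 kcal/mol or less; 77 pairs can be ranked at B3LYP/def2-SVP, and at B3LYP-D3(BJ)/def2-SVP the ranking is unchanged in 68, reversed in none and lost, as too close, in 9; that count includes this pair.

For a pair of the class that was not counted, estimate the difference at B3LYP-D3(BJ)/def2-SVP by the one at B3LYP/def2-SVP; eight times out of ten the two lie within 0.8 kcal/mol; in 68 of the 77 ranked pairs the lower member stays the same; single reaction energies are shifted more, but less than twice as much: 0.6 kcal/mol against 0.4 kcal/mol in the median; what is measured is the change of level, not the error of either level.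

Carried over unchanged, this pair's difference would be off by 2.4 kcal/mol, outside the 0.8 kcal/mol allowed; the 4-(trifluoromethyl)phenyl member lies lower at B3LYP/def2-SVP, while at B3LYP-D3(BJ)/def2-SVP no lower member can be named.

How often such an estimate holds was counted on some computed cases of the class; for further cases it may hold less often.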